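`N#Cc1cccc([C:5]2=[CH:2][CH2:6][CH2:7]2)c1>>N#Cc1cccc([C:5]([CH:2]=[CH2:6])=[CH2:7])c1`

`CN(C)C(=O)[C:5]1=[CH:2][CH2:6][CH2:7]1>>CN(C)C(=O)[C:5]([CH:2]=[CH2:6])=[CH2:7]`

Taken from left to right as drawn, the one reaction is an electrocyclic ring opening of a cyclobutene and so is the other.

The 3-cyanophenyl member and the dimethylcarbamoyl member share their core: the left-hand side is a cyclobutene, a four-membered carbon ring with one double bond in it, and the right-hand side is an open-chain diene. Reading the labels, the ring runs C5, C2, C6, C7 and back to C5, with the double bond between C5 and C2 and methylene carbons at C6 and C7. In the diene, C5 is the branch point: it carries C2 and C7, and C2 carries C6, so C6 and C7 are the two methylene ends. For both members, C6-C7 breaks. C2-C6 rises to a double bond, C5-C7 rises to a double bond, and C2-C5 drops to a single bond.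

The one thing changed is the group on C5. In the 3-cyanophenyl member it is a benzene ring joined to C5 through a ring carbon, with the cyano group meta to that link. In the dimethylcarbamoyl member it is a carbonyl carbon joined to C5, carrying the oxygen and a dimethylamino nitrogen. On each side the group sits on C5, itself an atom whose bonds change and a neighbour of C7, one end of C6-C7.

Only the medium changes; the reaction energies stay electronic and at B3LYP-D3(BJ)/def2-SVP; structures are not part of the comparison: reactants and products are the gas-phase ones in both media; lower means more negative or less positive, and a lower member is named only where the two differ by more than 1.0 kcal/mol; either member's reaction energy is a difference between the reactant and the product, each at its lowest located minimum: right-hand side less left-hand side.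

For the reaction energy in the gas phase the calculation returns -5.9 kcal/mol for the 3-cyanophenyl member and -8.1 kcal/mol for the dimethylcarbamoyl member: the dimethylcarbamoyl member is lower in reaction energy by 2.2 kcal/mol.

The 3-cyanophenyl member's reaction energy in a conductor-like polarizable continuum model of toluene amounts to -6.1 kcal/mol, the dimethylcarbamoyl member's to -8.5 kcal/mol, so that the dimethylcarbamoyl member lies 2.4 kcal/mol lower.

The difference, the dimethylcarbamoyl member's reaction energy less the 3-cyanophenyl member's, is what a formal exchange would cost or give: the dimethylcarbamoyl member's reaction forwards together with the 3-cyanophenyl member's backwards.

The shifts from the gas phase to the conductor-like model of toluene are -0.2 kcal/mol (the 3-cyanophenyl member) and -0.4 kcal/mol (the dimethylcarbamoyl member); that takes the difference from -2.2 kcal/mol to -2.4 kcal/mol: a change of 0.2 kcal/mol.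

In this class, where 177 pairs of 120 reactions are counted, the median sizes are 0.4 kcal/mol for the shift of a reaction energy and 0.2 kcal/mol for the change of a difference; in eight pairs out of ten the change stays at 0.4 kcal/mol or less; a lower member can be named in the gas phase in 114 pairs: in the conductor-like model of toluene the same member is lower in 108, the other in none, and the call is too close in 6; this pair is part of that count.

Looking ahead to the next pair of this class, the difference in the gas phase serves as the estimate in the conductor-like model of toluene, to within 0.4 kcal/mol eight times out of ten; the ranking is kept in 108 of 114 ranked pairs; one reaction energy alone shifts by 0.4 kcal/mol in the median, at least double the 0.2 kcal/mol of a difference; the accuracy of the continuum model is not what these counts test.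

Held against that rule, this pair's difference changes by 0.2 kcal/mol, within the rule's 0.4 kcal/mol; and the dimethylcarbamoyl member keeps the lower reaction energy from the gas phase to the conductor-like model of toluene.

How often such an estimate holds was counted on some computed cases of the class; for further cases it may hold less often.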